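Before any number, what does the drawing settle? In `O=C1CC[N+:4](=[CH2:3])[N-:9]1` a five-membered ring holds two nitrogens bonded to one another. N9 carries the formal negative charge and is bonded to the carbonyl carbon of the ring. N4 carries the formal positive charge and holds the methylene carbon C3 by a double bond, with two ring methylene groups between N4 and the carbonyl. In `Brc1ccc([C:2]#[CH:8])cc1` the triple bond joins C8, which carries a hydrogen, to C2, which carries the bromophenyl group. The chain C3, N4, N9 has two ends, and the alkyne has two carbons to offer them. Two pairings are possible.

One is `O=C1CC[N+:4](=[CH2:3])[N-:9]1.Brc1ccc([C:2]#[CH:8])cc1>>O=C1CC[N:4]2[CH2:3][CH:8]=[C:2](c3ccc(Br)cc3)[N:9]12`: C3-C8 forms and N9-C2 forms, and this path goes by the name substituted carbon at nitrogen. The other is `O=C1CC[N+:4](=[CH2:3])[N-:9]1.Brc1ccc([C:2]#[CH:8])cc1>>O=C1CC[N:4]2[CH2:3][C:2](c3ccc(Br)cc3)=[CH:8][N:9]12`: C3-C2 forms and N9-C8 forms, and this path goes by the name substituted carbon at carbon. Two bonds form on each path. On each, C3-N4 drops to a single bond and C2-C8 drops from a triple to a double bond.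

What might one guess from the structures alone? The forecaster reasoned that the positive nitrogen would make C3 the electrophilic end. It reasoned that the decisive early interaction would run from the filled alkyne orbital into the empty orbital on C3. It thought that the filled orbital would have its larger coefficient on C8. The forecaster argued that positive charge on the alkyne would be best carried on C2 beside the bromophenyl ring. Both effects should pair C3 with C8 and leave N9 to close onto C2. The forecaster judged that the opposite pairing would put C3 on the alkyne carbon less able to donate. The forecaster expected that the substituted carbon at nitrogen path would have the lower barrier, and it guessed a clear gap between the two.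

Energies are given in electronic energy at ωB97M-V/def2-TZVP//B3LYP-D3(BJ)/def2-SVP in the gas phase and a barrier is counted from the separated molecules, unless something else is named. On the order of the two barriers, the blind forecast that the substituted carbon at nitrogen path would have the lower barrier holds: the barrier in electronic energy above the separated molecules at ωB97M-V/def2-TZVP//B3LYP-D3(BJ)/def2-SVP in the gas phase on the substituted carbon at nitrogen path, 8.9 kcal/mol, is lower than that on the substituted carbon at carbon path, 10.5 kcal/mol.

How wide is the gap? The barrier in electronic energy above the separated molecules at ωB97M-V/def2-TZVP//B3LYP-D3(BJ)/def2-SVP in the gas phase of the substituted carbon at carbon path lies 1.6 kcal/mol above that of the substituted carbon at nitrogen path. The blind forecast of 2.5 kcal/mol for the gap by which the substituted carbon at nitrogen path would lie below the other, both barriers taken in electronic energy above the separated molecules at ωB97M-V/def2-TZVP//B3LYP-D3(BJ)/def2-SVP in the gas phase, came out 0.9 kcal/mol too large, which counts as a hit. On these barriers, the substituted carbon at nitrogen path is favoured over the substituted carbon at carbon path, of the paths computed.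

A barrier tells how high the top stands and leaves open how the bonds look there. What has to be known next is the shape of each saddle point. Bond orders are Wiberg bond orders in the IAO basis and charges are IAO charges, at B3LYP-D3(BJ)/def2-SVP. One saddle point shows 2.11 Å for C3-C8 and 2.54 Å for N9-C2 at the transition state of the substituted carbon at nitrogen path. At the transition state of the substituted carbon at nitrogen path, C3-C8 is further along than N9-C2. The other shows 2.27 Å for C3-C2 and 2.11 Å for N9-C8 at the transition state of the substituted carbon at carbon path. At the transition state of the substituted carbon at carbon path, N9-C8 and C3-C2 are about equally far along.

How far has each saddle point come from its starting molecules? The transition state is early in both paths.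

And the products, measured against those same molecules? The reaction energy in electronic energy between the separate, relaxed molecules of the two sides at ωB97M-V/def2-TZVP//B3LYP-D3(BJ)/def2-SVP in the gas phase on the substituted carbon at nitrogen path, -58.2 kcal/mol, is higher than that on the substituted carbon at carbon path, -59.3 kcal/mol.

Does the order of the barriers depend on the method? The method behind the geometries offers its own pair of values. The barrier in electronic energy above the separated molecules at B3LYP-D3(BJ)/def2-SVP in the gas phase on the substituted carbon at nitrogen path, 3.0 kcal/mol, is lower than that on the substituted carbon at carbon path, 6.7 kcal/mol.

Where does the charge sit at the two saddle points? On the alkyne carbons, one saddle point has C8 with a charge of -0.25 e at the transition state of the substituted carbon at nitrogen path and C2 with a charge of 0.00 e. The other has C2 with a charge of -0.10 e at the transition state of the substituted carbon at carbon path and C8 with a charge of -0.15 e. Now the methylene end of the chain: the charge on C3 at the transition state of the substituted carbon at nitrogen path, -0.16 e, and that at the transition state of the substituted carbon at carbon path, -0.16 e, are about the same. Then the other end: the charge on N9 at the transition state of the substituted carbon at nitrogen path, -0.32 e, is more negative than that at the transition state of the substituted carbon at carbon path, -0.27 e.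

Does the charge on N9 at the transition state go along with the barrier?

In this pair the lower barrier in electronic energy above the separated molecules at ωB97M-V/def2-TZVP//B3LYP-D3(BJ)/def2-SVP in the gas phase goes with the more negative charge on N9 at the transition state.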